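How high is the barrier for this step, and how long is the forming bond at the transition state?

Let us begin with what is drawn: `C1CN(S(=O)(=O)[CH:6]=[CH2:8])CCN1c1ccn2ncc(c2n1)-c1ccccc1.C1CCC[CH:7]C1>>N1(S(=O)(=O)[CH:6][CH2:8][CH:7]2CCCCC2)CCN(CC1)c1nc2n(ncc2-c2ccccc2)cc1`. C6 carries the sulfonyl group, and the sulfur of that group also bears a ring nitrogen. C8 is the methylene end of the double bond and carries only hydrogens. The cyclohexyl radical has its unpaired electron on C7, a ring carbon.

In kind, the step is an addition of a carbon radical at the methylene end of an alkene that bears a sulfonyl group.

The new bond is C8-C7, and C8-C6 falls to a single bond. In the drawn product the unpaired electron sits on C6.

From the structures alone, one would expect some charge to flow from the cyclohexyl radical to the alkene at the saddle point. The forecaster reasoned that the sulfonamide group should withdraw electron density from the alkene. It judged that a strong carbon-carbon bond replacing a pi bond should release energy, and it expected an early transition state with a long forming bond. It argued that the lost weak attraction of the bound partners should add to a small intrinsic barrier, and it assumed that the method would tend to give moderately higher barriers for radical additions.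

The geometry comes next, with a C8-C7 length of 2.27 Å in the transition state and C8-C6 at 1.35 Å in the transition state in the optimised structure. The forecast of 2.30 Å for C8-C7 lay 0.03 Å too long. On either side of that picture stand C8-C6 at 1.32 Å at the reactant end of the path and C8-C6 at 1.48 Å at the product end. The new bond itself appears as C8-C7 at 1.55 Å in the path's last minimum.

Now the energy. Note first that counting starts at the partners' complex, with gas-phase electronic energy. Geometries and energies were obtained with a neural network potential named OrbMol v2. The computation returns a barrier of 3.6 kcal/mol. The blind forecast of 7.0 kcal/mol for the barrier turned out 3.4 kcal/mol too high. For the step as a whole there is a reaction energy of -25.2 kcal/mol from the first minimum to the last. Just one starting arrangement and conformer of the partners was followed. The potential aims to copy ωB97M-V/def2-TZVPD.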